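`FC(F)(F)[C:6]#[N+:9][O-:7].O=[N+]([O-])c1ccc([N:8]=[C:3]=O)cc1`

Five reacting atoms make up the ring I have to watch: C6, N9, O7, C3 and N8. I write the step down before I touch it: `FC(F)(F)[C:6]#[N+:9][O-:7].O=[N+]([O-])c1ccc([N:8]=[C:3]=O)cc1>>O=[N+]([O-])c1ccc(-[n:8]2[c:6](C(F)(F)F)[n:9][o:7][c:3]2=O)cc1`. The step drawn here, read from left to right, is a 1,3-dipolar cycloaddition of a nitrile oxide to an isocyanate.

I read the left side. C6 carries the trifluoromethyl group and is triple-bonded to N9, and N9 holds O7, the negatively charged oxygen. On the partner, N8 carries the nitrophenyl ring and is double-bonded to C3, and C3 also holds its own oxygen.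

Now the right side. C6-N8 forms. O7-C3 forms. Those two new bonds close a five-membered ring. N8-C3 drops to a single bond. C6-N9 is triple on the left and double on the right. The trifluoromethyl group stays on C6, the nitrophenyl ring stays on N8, and C3 keeps its carbonyl oxygen.

That settles the atoms, and the energy is still open. How high is the saddle point between these two ends? The barrier of one saddle point can be quoted as several numbers. Which number do I quote, and how far apart do the others lie? Where does the step end up?

I fix my terms now: here the level is ωB97M-V/def2-TZVP//B3LYP-D3(BJ)/def2-SVP in the gas phase, energies are told in electronic energy and a barrier is measured from the separated molecules, save where something else is named. On those terms the calculation arrives at a 23.3 kcal/mol barrier at ωB97M-V/def2-TZVP//B3LYP-D3(BJ)/def2-SVP in the gas phase, in electronic energy, above the separated molecules.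

Next I hold the structures still and change only the level used for the energy. One set of structures, the saddle point and the minima on both sides as optimised at B3LYP-D3(BJ)/def2-SVP, gives a barrier in electronic energy above the separated molecules in the gas phase of 20.8 kcal/mol at B3LYP-D3(BJ)/def2-SVP, 25.4 kcal/mol at M06-2X/6-311+G(d,p), 28.0 kcal/mol at M06-2X/def2-TZVP and 23.3 kcal/mol at ωB97M-V/def2-TZVP. I keep these side by side and pick none of them.

My reference is the level that made the geometries. I compare the first alternative with it. From B3LYP-D3(BJ)/def2-SVP to M06-2X/6-311+G(d,p)//B3LYP-D3(BJ)/def2-SVP the barrier, counted from the separated molecules, rises by 4.6 kcal/mol; both barriers are in electronic energy in the gas phase. I repeat that comparison with the second alternative. From B3LYP-D3(BJ)/def2-SVP to M06-2X/def2-TZVP//B3LYP-D3(BJ)/def2-SVP the barrier, counted from the separated molecules, rises by 7.2 kcal/mol; both barriers are in electronic energy in the gas phase.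

Last, I go from the saddle point to the end of the path, where the new ring stands. The step has a reaction energy of -40.2 kcal/mol at B3LYP-D3(BJ)/def2-SVP in the gas phase, in electronic energy, between the minima at the two ends of the path. The step shows a reaction energy of -48.9 kcal/mol at ωB97M-V/def2-TZVP//B3LYP-D3(BJ)/def2-SVP in the gas phase, in electronic energy, between the minima at the two ends of the path.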